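Start with what is drawn: `COC(=O)[N-:4]/[N+:2](C)=[N:5]/C.C1C[CH:3]=[CH:8]O1>>COC(=O)[N:4]1[N:2](C)[N:5](C)[C@@H:3]2CCO[C@H:8]12`. What sits on the reacting atoms? N4 carries the formal negative charge and the ester group, N2 carries the formal positive charge and a methyl group, and N5 carries a methyl group. In the alkene, C8 bears the ring oxygen and C3 stands next to a ring methylene. The new bonds N5-C3 and N4-C8 close a second ring of five atoms onto the oxygen ring, and C3-C8 and N2-N5 each drop to a single bond.

The step drawn here, read from left to right, is a 1,3-dipolar cycloaddition of an azimine to an alkene.

What could be said of the height of this step from the structures alone? The forecaster reasoned that the conjugating ester on the dipole and the strong donor on the alkene should leave a modest frontier-orbital gap. And what of the energy released? The forecaster pictured one pi bond and the delocalisation of the dipole traded for two new carbon-nitrogen sigma bonds. It judged the azimine to be a relatively stabilised dipole. It thought the two weak nitrogen-nitrogen single bonds of the product should curb the energy released.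

A number needs its terms before it can be trusted. Barriers are counted from the separated molecules; unless something else is named they are given in electronic energy, in the gas phase, at ωB97M-V/def2-TZVP//B3LYP-D3(BJ)/def2-SVP. The calculation gives a barrier of 9.1 kcal/mol in electronic energy above the separated molecules at ωB97M-V/def2-TZVP//B3LYP-D3(BJ)/def2-SVP in the gas phase. The blind forecast of 17.0 kcal/mol for the barrier in electronic energy above the separated molecules at ωB97M-V/def2-TZVP//B3LYP-D3(BJ)/def2-SVP in the gas phase was 7.9 kcal/mol too high.

Is that the whole answer? What happens once zero-point energy is counted? Counting it yields a barrier of 10.5 kcal/mol in electronic energy with zero-point energy above the separated molecules at ωB97M-V/def2-TZVP//B3LYP-D3(BJ)/def2-SVP in the gas phase. The enthalpy of activation is the heat taken up at constant pressure in carrying the starting molecules to the transition state. Here that comes to a barrier of 9.8 kcal/mol in enthalpy above the separated molecules at ωB97M-V/def2-TZVP//B3LYP-D3(BJ)/def2-SVP in the gas phase.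

And in free energy? The harmonic treatment brings a barrier of 24.3 kcal/mol in free energy (harmonic, 1 atm) above the separated molecules at ωB97M-V/def2-TZVP//B3LYP-D3(BJ)/def2-SVP in the gas phase. Do the low modes deserve separate care? The Grimme treatment gives a barrier of 24.5 kcal/mol in free energy (low modes after Grimme, 1 atm) above the separated molecules at ωB97M-V/def2-TZVP//B3LYP-D3(BJ)/def2-SVP in the gas phase. What of the standard state? Harmonic modes give a barrier of 22.4 kcal/mol in free energy (harmonic, 1 M) above the separated molecules at ωB97M-V/def2-TZVP//B3LYP-D3(BJ)/def2-SVP in the gas phase. Grimme's low modes give a barrier of 22.6 kcal/mol in free energy (low modes after Grimme, 1 M) above the separated molecules at ωB97M-V/def2-TZVP//B3LYP-D3(BJ)/def2-SVP in the gas phase.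

Are the separated molecules the right zero, though? The two partners can first form a complex, and the count can start there. Counted that way, the step has a barrier of 16.6 kcal/mol in electronic energy above the complex of the two partners at ωB97M-V/def2-TZVP//B3LYP-D3(BJ)/def2-SVP in the gas phase. The enthalpy stands at a barrier of 15.9 kcal/mol in enthalpy above the complex of the two partners at ωB97M-V/def2-TZVP//B3LYP-D3(BJ)/def2-SVP in the gas phase. The Grimme free energy stands at a barrier of 18.1 kcal/mol in free energy (low modes after Grimme, 1 atm) above the complex of the two partners at ωB97M-V/def2-TZVP//B3LYP-D3(BJ)/def2-SVP in the gas phase.

Where does the step lead? The path shows a reaction energy of -38.7 kcal/mol in electronic energy between the minima at the two ends of the path at ωB97M-V/def2-TZVP//B3LYP-D3(BJ)/def2-SVP in the gas phase. The step shows a reaction energy of -32.0 kcal/mol in electronic energy between the minima at the two ends of the path at B3LYP-D3(BJ)/def2-SVP in the gas phase. The molecules show a reaction energy of -47.6 kcal/mol in electronic energy between the separate, relaxed molecules of the two sides at ωB97M-V/def2-TZVP//B3LYP-D3(BJ)/def2-SVP in the gas phase. The blind forecast of -27.0 kcal/mol for the reaction energy in electronic energy between the separate, relaxed molecules of the two sides at ωB97M-V/def2-TZVP//B3LYP-D3(BJ)/def2-SVP in the gas phase was 20.6 kcal/mol too high.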